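All four paths start from the same two molecules, `FC(F)(F)/[CH:7]=[CH:5]/[CH:1]=[CH2:2]` and `O=C[C:6](Br)=[CH2:8]`. Each path is one step, and at its transition state the reacting atoms form a ring of six atoms, with the aldehyde carbonyl group s-cis to the C6-C8 double bond. C7 carries the trifluoromethyl group, C6 carries the bromine and the aldehyde group, and C2 and C8 are the two methylene ends. In every path two new carbon-carbon bonds form, C1-C5 rises to a double bond, and C2-C1, C5-C7 and C6-C8 each drop to a single bond.

The fork lies in which ends meet. In the two meta paths C2-C6 and C7-C8 form, and C8 then stands between C6 and C7 in the new six-membered ring, as in `O=C[C@:6]1(Br)[CH2:2][CH:1]=[CH:5][C@@H:7](C(F)(F)F)[CH2:8]1` and `O=C[C@@:6]1(Br)[CH2:2][CH:1]=[CH:5][C@@H:7](C(F)(F)F)[CH2:8]1`. In the two ortho paths C2-C8 and C7-C6 form, and C6 and C7 stand as ring neighbours, as in `O=C[C@]1(Br)CCC=C[C@H]1C(F)(F)F` and `O=C[C@]1(Br)CCC=C[C@@H]1C(F)(F)F`. Each of these bond pairs has an exo and an endo path, with the same bonds changing and stereoisomeric products. Three questions stand open. How high is each barrier? How far has each new bond come at its transition state? What reaction energy goes with each path?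

The progress of a bond needs a measure: bond orders are Wiberg bond orders in the IAO basis, at B3LYP-D3(BJ)/def2-SVP. Start at the exo meta transition state. C2-C6 stands at 22% of its change in bond order at the transition state of the exo meta path, and C7-C8 stands at 46% of its change in bond order. For the height of this point, what follows is electronic energy at ωB97M-V/def2-TZVP on geometries from B3LYP-D3(BJ)/def2-SVP in the gas phase wherever nothing else is named, with each barrier counted from the separated molecules. The calculation then shows a barrier of 17.4 kcal/mol in electronic energy above the separated molecules at ωB97M-V/def2-TZVP//B3LYP-D3(BJ)/def2-SVP in the gas phase on the exo meta path.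

The exo ortho transition state has the other pair of new bonds. C2-C8 stands at 51% of its change in bond order at the transition state of the exo ortho path, and C7-C6 stands at 18% of its change in bond order. This saddle point stands at a barrier of 18.2 kcal/mol in electronic energy above the separated molecules at ωB97M-V/def2-TZVP//B3LYP-D3(BJ)/def2-SVP in the gas phase on the exo ortho path.

The endo meta transition state comes next. C2-C6 stands at 22% of its change in bond order at the transition state of the endo meta path, and C7-C8 stands at 46% of its change in bond order. The computed structure has a barrier of 16.6 kcal/mol in electronic energy above the separated molecules at ωB97M-V/def2-TZVP//B3LYP-D3(BJ)/def2-SVP in the gas phase on the endo meta path.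

Last comes the endo ortho transition state. C2-C8 stands at 51% of its change in bond order at the transition state of the endo ortho path, and C7-C6 stands at 14% of its change in bond order. Here the optimised structure shows a barrier of 17.0 kcal/mol in electronic energy above the separated molecules at ωB97M-V/def2-TZVP//B3LYP-D3(BJ)/def2-SVP in the gas phase on the endo ortho path.

Now the barriers side by side. The series shows a range of 1.6 kcal/mol between the lowest and the highest value of the barrier in electronic energy above the separated molecules at ωB97M-V/def2-TZVP//B3LYP-D3(BJ)/def2-SVP in the gas phase in the series. The barrier in electronic energy above the separated molecules at ωB97M-V/def2-TZVP//B3LYP-D3(BJ)/def2-SVP in the gas phase of the endo meta path and that of the endo ortho path lie 0.4 kcal/mol apart, which counts as about the same, and the endo meta path and the endo ortho path lie too close to name a winner. Within the meta pair, the barrier in electronic energy above the separated molecules at ωB97M-V/def2-TZVP//B3LYP-D3(BJ)/def2-SVP in the gas phase of the endo meta path and that of the exo meta path lie 0.8 kcal/mol apart, which counts as about the same. One further comparison joins the endo meta and exo ortho paths: the barrier in electronic energy above the separated molecules at ωB97M-V/def2-TZVP//B3LYP-D3(BJ)/def2-SVP in the gas phase on the endo meta path, 16.6 kcal/mol, is lower than that on the exo ortho path, 18.2 kcal/mol.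

Where along the reaction do these saddle points stand? The transition state is early in all four paths. Which new bond has come further in each path? In the meta pair, at the transition state of the exo meta path, C7-C8 is further along than C2-C6, and C7-C8 is further along than C2-C6 at the transition state of the endo meta path. In the ortho pair, at the transition state of the exo ortho path, C7-C6 is less advanced than C2-C8, and C2-C8 is further along than C7-C6 at the transition state of the endo ortho path. How evenly do the two new bonds change? In rising order of the synchronicity at the transition state: the endo ortho path, 0.43; the exo ortho path, 0.52; the endo meta path, 0.64, and the exo meta path, 0.65, about the same. What remains is the energy of the products. In rising order of the reaction energy in electronic energy between the separate, relaxed molecules of the two sides at ωB97M-V/def2-TZVP//B3LYP-D3(BJ)/def2-SVP in the gas phase: the exo meta path, -50.3 kcal/mol, and the endo meta path, -50.2 kcal/mol, about the same; the endo ortho path, -46.2 kcal/mol, and the exo ortho path, -45.5 kcal/mol, about the same.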